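In `C[N:7]=[N+:9]=[N-:6].Fc1cccc(C[C:4]#[CH:8])c1>>C[n:7]1[n:9][n:6][cH:8][c:4]1Cc1cccc(F)c1` the bonds to be made are N7-C4 and N6-C8; the bonds that give up multiple bonding are N7-N9 and N9-N6, drawn double in the azide, and C4-C8, drawn triple in the alkyne. The step drawn here, read from left to right, is a 1,3-dipolar cycloaddition of an azide to an alkyne. The azide is methyl azide, `C[N:7]=[N+:9]=[N-:6]`: a chain of three nitrogens, N7, N9 and N6, with the methyl group on N7, the formal positive charge on the central N9 and the formal negative charge on the terminal N6. The alkyne, `[CH:8]#[C:4]Cc1cccc(F)c1`, is a terminal one: C8 carries a hydrogen, and C4 carries a methylene group that links it to a benzene ring with a fluorine meta to that methylene. The product, `C[n:7]1[n:9][n:6][cH:8][c:4]1Cc1cccc(F)c1`, is a neutral triazole, with a new ring of five atoms, N7, N9, N6, C8 and C4, that bears the methyl group on N7, the fluorobenzyl group on C4 and a hydrogen on C8. Electronic energies in the gas phase, barriers from the complex of the two partners; both levels on geometries from B3LYP-D3(BJ)/def2-SVP. 26.3 kcal/mol at M06-2X/def2-TZVP, 23.8 kcal/mol at ωB97M-V/def2-TZVP: this step's barrier moves by -2.5 kcal/mol between the two. The median move among 93 steps of its class computed alike is -2.4 kcal/mol; between -2.8 kcal/mol and -1.9 kcal/mol fall eight of ten moves: this step lies inside that span. What carries over to a next step computed alike is the barrier at M06-2X/def2-TZVP plus the class's median, with an allowance of 0.5 kcal/mol, as an estimate of the barrier at ωB97M-V/def2-TZVP: the sum lay that near in eight of ten or more of the steps counted. The bare distance between this step's two barriers is 2.5 kcal/mol; the sum with the median is 23.9 kcal/mol, 0.1 kcal/mol the distance left: within the allowance. The 93 steps counted include this step.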